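The isobutyl member: `CC(C)C/[CH:6]=[CH:8]/[CH2:3][SiH:4](C)C>>CC(C)C[C@H:6]([CH:8]=[CH2:3])[SiH:4](C)C`. The 3-fluorophenyl member: `C[SiH:4](C)[CH2:3]/[CH:8]=[CH:6]/c1cccc(F)c1>>C[SiH:4](C)[C@H:6](c1cccc(F)c1)[CH:8]=[CH2:3]`.

As drawn, from left to right, either reaction is a 1,3-silyl shift of an allylsilane.

One group is all that separates the two structures: C6 carries an isobutyl group in the isobutyl member and a 3-fluorophenyl group in the 3-fluorophenyl member. This group sits directly on C6, an atom that gains a bond in the shift. The isobutyl group is attached through its methylene carbon, and its four-carbon chain branches into two methyl groups. The 3-fluorophenyl group is attached through a carbon of a benzene ring, with fluorine meta to that carbon.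

The rest of the drawing is shared. In each reactant, Si4 carries two methyl groups and one hydrogen and is bonded to the methylene carbon C3; C3 is bonded to C8, and C8 is double-bonded to C6. In both members the Si4-C3 bond breaks and the Si4-C6 bond forms. C3-C8 rises to a double bond, and C8-C6 drops to a single bond. Each product is a silane in which C6 bears Si4, one hydrogen, the varied group and a vinyl group made up of C8 and C3.

At 1.0 kcal/mol or less a gap counts as too close to call; the barriers are told at B3LYP-D3(BJ)/def2-SVP, in the gas phase, all of them; the zero of both barriers is the reactant at its lowest located minimum; no structure is optimised anew for the other kind of energy: geometries and harmonic frequencies are those of B3LYP-D3(BJ)/def2-SVP; the free energies are for 298.15 K, each molecule taken as an ideal gas at 1 atm.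

The isobutyl member's barrier stands at 51.3 kcal/mol and the 3-fluorophenyl member's at 47.9 kcal/mol in electronic energy; the gap is 3.4 kcal/mol, and the lower barrier is the 3-fluorophenyl member's.

In free energy, the isobutyl member has a barrier of 51.3 kcal/mol and the 3-fluorophenyl member one of 48.2 kcal/mol; the gap is 3.1 kcal/mol, and the lower barrier is the 3-fluorophenyl member's.

The barriers move by 0.0 kcal/mol for the isobutyl member and by +0.3 kcal/mol for the 3-fluorophenyl member between electronic energy and free energy; taken as the 3-fluorophenyl member's barrier less the isobutyl member's, the gap is -3.4 kcal/mol in electronic energy and -3.1 kcal/mol in free energy, a move of 0.3 kcal/mol.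

Across 245 counted pairs of 186 reactions in this class, by size, the median move is 0.4 kcal/mol for a barrier and 0.3 kcal/mol for a gap, and eight gaps of ten move by 0.6 kcal/mol or less; counted over the 158 pairs whose gap is called in electronic energy: the same order in free energy in 145, the other order in none, too close to call in 13; this pair is among those counted.

Should a further pair of this class come up, the gap in free energy is estimated as the gap in electronic energy, plus or minus 0.6 kcal/mol in eight cases of ten; the barriers themselves move somewhat further: 0.4 kcal/mol in the median against 0.3 kcal/mol, less than twice as far; the 0.6 kcal/mol comes from the spread of the gaps' moves and holds nothing of the error of the harmonic treatment.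

For this pair the gap's move is 0.3 kcal/mol: within the 0.6 kcal/mol of eight in ten; the 3-fluorophenyl member has the lower barrier in electronic energy and in free energy alike: the order holds.

How often such an estimate holds was counted on some computed cases of the class; for further cases it may hold less often.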